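How far does the barrier of this step depend on the kind of calculation, and what do I allow for on a next step like it?

Start with the groups in `C[C:11]1=[C:4](F)[CH2:5][CH:8]=[CH:6][CH2:1]1>>C[c:11]1[c:4](F)[cH:5][cH:8][cH:6][cH:1]1.[H][H]`: C4 bears a fluorine atom and sits next to the reacting carbon C5, and C11 bears a methyl group and sits next to the reacting carbon C1. As drawn, from left to right, this step is a loss of dihydrogen from a cyclohexa-1,4-diene to an arene. The reactant `C[C:11]1=[C:4](F)[CH2:5][CH:8]=[CH:6][CH2:1]1` is a six-membered ring with C4-C11 and C6-C8 drawn double, and C5 and C1 are its two methylene carbons, opposite each other. The H5-C5 bond breaks at one methylene, the C1-H1 bond breaks at the other, and H5-H1 forms, giving `[H][H]`. New in `C[c:11]1[cH:1][cH:6][cH:8][cH:5][c:4]1F` is the arene ring, where C5 and C1 each bear one hydrogen.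

Geometries from B3LYP-D3(BJ)/def2-SVP; on them electronic energies in the gas phase, barriers from the reactant at its lowest located minimum. 50.2 kcal/mol at B3LYP-D3(BJ)/def2-SVP, 50.9 kcal/mol at B3LYP-D3(BJ)/def2-TZVP: this step's barrier moves by +0.7 kcal/mol between the two. Among the 100 steps of its class computed alike the median move is +0.4 kcal/mol; between +0.2 kcal/mol and +0.6 kcal/mol lie eight of ten: this step lies over the upper end of that span. For a next step of this class computed alike, add the class's median to its barrier at B3LYP-D3(BJ)/def2-SVP and allow 0.2 kcal/mol either way for the barrier at B3LYP-D3(BJ)/def2-TZVP: of the steps counted, eight of ten or more bear that out. Left as it stands, this step's 50.2 kcal/mol at B3LYP-D3(BJ)/def2-SVP lies 0.7 kcal/mol from its barrier at B3LYP-D3(BJ)/def2-TZVP; with the median added the sum reads 50.6 kcal/mol and misses by 0.3 kcal/mol: outside the allowance. None of the 100 steps counted is this step.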